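What could the forecaster see? It could see the structures, the bonds that change and the question put to it. What could it not see? Any number of the calculation: an energy, a length or a bond order. Everything it said therefore has to be tested, one item at a time.

The step as drawn is `O=[S@@:5]1[CH2:1][CH:2]=[CH:8][C@H:9](c2ccncc2)[O:3]1>>O=[S:5]=[O:3].c1cc(/[CH:9]=[CH:8]/[CH:2]=[CH2:1])ccn1`. The reactant is a six-membered ring of S5, C1, C2, C8, C9 and O3. S5 carries a further oxygen outside the ring, C1 is a methylene carbon, and C9 bears the pyridine ring. The step drawn here, read from left to right, is a retro-hetero-Diels-Alder loss of sulfur dioxide from a sultine to a diene. Two bonds break, C1-S5 and C9-O3. C2-C8 drops to a single bond, C1-C2 and C8-C9 rise to double bonds, and O3-S5 rises to a double bond in sulfur dioxide.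

What can be reasoned from that alone? The forecaster reasoned that the pyridine ring on C9 would support partial positive or radical character as C9-O3 lengthened. The forecaster judged the ether-type oxygen to be the better leaving end of the ring. C9-O3 was therefore expected to be advanced at the transition state. The forecaster thought C1-S5 intrinsically long and weak. The soft, polarizable sulfur should let that bond lengthen at small penalty. Both bonds should be substantially broken at the transition state. The forecaster argued that the conjugated diene and the very stable small molecule would supply a driving force. That driving force and the aryl group should keep the barrier down. The forecaster assumed a step about thermoneutral or mildly endothermic, and it concluded that the transition state should be late.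

Each of these claims needs its own number, and energies need a convention. Energies are given in electronic energy at ωB97M-V/def2-TZVP//B3LYP-D3(BJ)/def2-SVP in the gas phase, unless something else is named, and a barrier is counted from the minimum at the reactant end of the path. What separates the two ends of the path? For the step as a whole the calculation records a 2.7 kcal/mol reaction energy in electronic energy between the minima at the two ends of the path at ωB97M-V/def2-TZVP//B3LYP-D3(BJ)/def2-SVP in the gas phase. And how high is the climb between them? The calculation gives a barrier of 20.6 kcal/mol in electronic energy above the minimum at the reactant end of the path at ωB97M-V/def2-TZVP//B3LYP-D3(BJ)/def2-SVP in the gas phase. The blind forecast of 23.0 kcal/mol for the barrier in electronic energy above the minimum at the reactant end of the path at ωB97M-V/def2-TZVP//B3LYP-D3(BJ)/def2-SVP in the gas phase came out 2.4 kcal/mol too high.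

Is there one passage over the top, or does an intermediate interrupt it? The saddle point on this path has a single imaginary frequency of 350i cm-1, and the path has a single stage.

What are the lengths of the carbon-sulfur bond? The optimised structures place C1-S5 at 1.85 Å at the reactant end of the path and C1-S5 at 2.20 Å at the transition state. The forecast of 2.40 Å for C1-S5 came out 0.20 Å too long.

The same question goes to the carbon-oxygen bond. Here the optimised structures have C9-O3 at 1.44 Å at the reactant end of the path and C9-O3 at 1.96 Å at the transition state. The forecast of 2.05 Å for C9-O3 came out 0.09 Å too long, which counts as a hit.

Distances alone leave open how much bonding remains, and a second measure has to be defined. By bond order is meant the Wiberg bond order in the IAO basis, by charge the IAO charge, at B3LYP-D3(BJ)/def2-SVP. What happens to the charge on the ring oxygen? O3 carries a charge of -0.57 e on O3 at the reactant end of the path and a charge of -0.69 e on O3 at the transition state. Its partner S5 carries a charge of 1.25 e on S5 at the reactant end of the path and a charge of 1.28 e on S5 at the transition state.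

How much of each breaking bond is left? The calculation assigns a bond order of 0.47 for C1-S5 and a bond order of 0.41 for C9-O3. And what of the bonds that are being rebuilt or given up in the carbon chain? The same structure has a bond order of 1.31 for C1-C2, a bond order of 1.32 for C8-C9 and a bond order of 1.52 for C2-C8. The link between sulfur and oxygen stands at a bond order of 1.07 for O3-S5.

How far have the two breaking bonds travelled? C1-S5 has covered 46% of the way to its product bond order, and C9-O3 has covered 56% of the way to its product bond order. The two breaking bonds have made 51% of their change in bond order on average, with a synchronicity of 0.90 at the transition state. In the motion over the top, of the stretching of the two breaking bonds in the imaginary mode, C9-O3 makes up 70%.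

Where, then, does the transition state sit on the path? The blind forecast that the transition state would be late does not hold: the saddle point is central.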